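`CC(=O)O[C@H:1]1[C:6](=O)[C:9](C)=[C:5]1C`

What happens to this four-membered ring ketone with an acetoxy group on it, and how far does its barrier depend on the way it is calculated?

Let us start with the drawing and look at what sits on and around the atoms that react. C1 is a ring carbon that carries a hydrogen and the oxygen of the acetoxy group, and it is a stereocentre. One of its ring neighbours, C6, is the carbonyl carbon. Its other ring neighbour, C5, carries a methyl group. The fourth ring atom, C9, carries a second methyl group and is joined to both C6 and C5, and C9-C5 is the double bond of the ring. With these labels in place, the reaction reads `CC(=O)O[C@H:1]1[C:6](=O)[C:9](C)=[C:5]1C>>CC(=O)O/[CH:1]=[C:5](\C)[C:9](C)=[C:6]=O`. As drawn, from left to right, this step is an electrocyclic ring opening of a cyclobutenone to a vinylketene.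

Now the bonds, of which four change. The C6-C1 bond breaks, and this is the one bond lost; the ring of four carbon atoms is open. C5-C1 rises to a double bond. C9-C5 drops to a single bond. C6-C9 rises to a double bond. No new bond joins atoms that were apart in the reactant.

What is new in the open chain is this. C1 has lost its stereocentre and bears its hydrogen and the acetoxy oxygen on a double bond to C5, with that oxygen drawn on the side of the methyl group of C5, across from C9. C6 now bears its oxygen and C9 alone, which gives the ketene unit, and C9 keeps its methyl group.

Both barriers are electronic energies in the gas phase, counted from the reactant at its lowest located minimum, on geometries from B3LYP-D3(BJ)/def2-SVP. At B3LYP/def2-SVP this step's barrier is 24.8 kcal/mol, at B3LYP-D3(BJ)/def2-SVP 25.1 kcal/mol: a move by +0.3 kcal/mol. The 578 steps of its class computed alike show -0.5 kcal/mol in the median for that change, eight of ten between -1.3 kcal/mol and +0.1 kcal/mol: this step lies over the upper end of that span. The class's median move, -0.5 kcal/mol, is small: what counts on a next step of this class computed alike is the allowance: the barrier at B3LYP/def2-SVP with the median added came within 0.8 kcal/mol of the barrier at B3LYP-D3(BJ)/def2-SVP in eight of ten or more of these steps. This step's own sum, 24.3 kcal/mol, misses its barrier at B3LYP-D3(BJ)/def2-SVP by 0.8 kcal/mol: within the allowance.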